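I start from the bonds in `N#CC/[CH:3]=[CH:5]\[CH2:7][SiH3:2]>>N#CC[C@@H:3]([CH:5]=[CH2:7])[SiH3:2]`: Si2-C3 forms and Si2-C7 breaks. The silyl group starts on C7, one end of the three-carbon unit. It finishes on C3, the other end of that unit. C5 sits between them. The carbon chain has to answer this change at silicon. C7-C5 rises to a double bond. C5-C3 drops to a single bond. I check the hydrogens next. C3 and C5 carry one each on both sides, and C7 carries two on both sides. No hydrogen moves. The methylene that bears the cyano group stays on C3. As drawn, from left to right, this step is a 1,3-silyl shift of an allylsilane.

Now I write down what is open. How high is the saddle point between these two minima? Does that height stay put when I change the level? Where does the path end, measured from where it began? I take these in that order and finish each one before the next.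

One convention comes before any number: energies are given in electronic energy at ωB97M-V/def2-TZVP//B3LYP-D3(BJ)/def2-SVP in the gas phase and a barrier is counted from the reactant at its lowest located minimum, unless something else is named. For this step the calculation finds a barrier of 48.9 kcal/mol in electronic energy above the reactant at its lowest located minimum at ωB97M-V/def2-TZVP//B3LYP-D3(BJ)/def2-SVP in the gas phase.

That settles the height for one choice. On to the second question. The structures stay as they are, and only the level changes. In the calculation, the barrier in electronic energy above the reactant at its lowest located minimum in the gas phase, always with the saddle point and the minima on both sides as optimised at B3LYP-D3(BJ)/def2-SVP, comes to 51.1 kcal/mol at B3LYP-D3(BJ)/def2-SVP, 50.7 kcal/mol at B3LYP-D3(BJ)/6-31G(d), 51.7 kcal/mol at ωB97X-D/6-311+G(d,p), 49.8 kcal/mol at ωB97X-D/def2-TZVP and 48.9 kcal/mol at ωB97M-V/def2-TZVP.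

Now I compare each one with the level that produced the geometries. I take them one at a time. Set against B3LYP-D3(BJ)/def2-SVP, B3LYP-D3(BJ)/6-31G(d)//B3LYP-D3(BJ)/def2-SVP moves the barrier, counted from the reactant at its lowest located minimum, by 0.4 kcal/mol: the two values count as about the same; both barriers are in electronic energy in the gas phase. I go on to the next comparison. Set against B3LYP-D3(BJ)/def2-SVP, ωB97X-D/6-311+G(d,p)//B3LYP-D3(BJ)/def2-SVP moves the barrier, counted from the reactant at its lowest located minimum, by 0.6 kcal/mol: the two values count as about the same; both barriers are in electronic energy in the gas phase. One more remains. Set against B3LYP-D3(BJ)/def2-SVP, ωB97X-D/def2-TZVP//B3LYP-D3(BJ)/def2-SVP lowers the barrier, counted from the reactant at its lowest located minimum, by 1.3 kcal/mol; both barriers are in electronic energy in the gas phase.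

The third question is left: the end of the path. There the silyl group stands on C3, and the double bond has reached C7.

The path has a reaction energy that comes to 2.5 kcal/mol in electronic energy between the minima at the two ends of the path at B3LYP-D3(BJ)/def2-SVP in the gas phase.

The path has a reaction energy that comes to 2.2 kcal/mol in electronic energy between the minima at the two ends of the path at ωB97M-V/def2-TZVP//B3LYP-D3(BJ)/def2-SVP in the gas phase.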